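`CC(C)/[CH:6]=[S+:2]/[O-:4].c1coc([C:3]#[CH:8])n1>>CC(C)[C@H:6]1[S:2][O:4][C:3](c2ncco2)=[CH:8]1`

`CC(C)/[CH:6]=[S+:2]/[O-:4].FC(F)(F)[C:3]#[CH:8]>>CC(C)[C@H:6]1[S:2][O:4][C:3](C(F)(F)F)=[CH:8]1`

Read from left to right, both reactions drawn here are of one class: each is a 1,3-dipolar cycloaddition of a sulfine (a thiocarbonyl oxide) to an alkyne.

The single change between the two structures lies on C3 of the alkyne: the oxazol-2-yl member carries there an oxazol-2-yl ring, bonded through the ring carbon that stands between its oxygen and nitrogen, and the trifluoromethyl member carries a carbon with three fluorines. Everything else is common to both. The sulfine has C6, bearing an isopropyl group and one hydrogen, double-bonded to S2, and S2 is in turn bonded to O4; S2 carries a formal positive charge and O4 a formal negative one. The alkyne is terminal: C3 is triple-bonded to C8, and C8 bears one hydrogen. In both members two new bonds form, C6-C8 and O4-C3, and no bond breaks as drawn. C6-S2 drops to a single bond, and C8-C3 becomes a double bond. The varied group stands directly on a reacting atom, C3, which gains the bond to O4. Each product is a neutral five-membered ring of C6, S2, O4, C3 and C8, with its double bond between C3 and C8 and a stereocentre at C6.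

The two barriers have the same kind of zero: the separated molecules; two barriers that lie 1.0 kcal/mol or less apart count as too close to call; one set of geometries, from B3LYP-D3(BJ)/def2-SVP, serves both levels; the barriers are given in electronic energy, in the gas phase. At B3LYP-D3(BJ)/def2-SVP one finds a barrier of 9.3 kcal/mol for the oxazol-2-yl member and of 9.2 kcal/mol for the trifluoromethyl member: 0.1 kcal/mol apart, and so too close to call. The oxazol-2-yl member comes to a barrier of 20.8 kcal/mol at ωB97M-V/def2-TZVP, the trifluoromethyl member to one of 19.2 kcal/mol, a gap of 1.6 kcal/mol with the trifluoromethyl member as the lower. The barriers move by +11.5 kcal/mol for the oxazol-2-yl member and by +10.0 kcal/mol for the trifluoromethyl member between B3LYP-D3(BJ)/def2-SVP and ωB97M-V/def2-TZVP; taken as the trifluoromethyl member's barrier less the oxazol-2-yl member's, the gap is -0.1 kcal/mol at B3LYP-D3(BJ)/def2-SVP and -1.6 kcal/mol at ωB97M-V/def2-TZVP, a move of 1.5 kcal/mol. Taking the counted pairs of the class together, 562 pairs of 457 reactions, a barrier's move has a median size of 10.3 kcal/mol, a gap's move one of 0.5 kcal/mol, and eight of ten gaps move by no more than 1.1 kcal/mol; where the gap is called at B3LYP-D3(BJ)/def2-SVP, in 276 pairs, the order holds at ωB97M-V/def2-TZVP in 214, turns in none and is too close to call in 62; this pair is among those counted. Should a further pair of this class come up, the estimate of the gap at ωB97M-V/def2-TZVP is the gap at B3LYP-D3(BJ)/def2-SVP, to within 1.1 kcal/mol in eight cases of ten; a single barrier is another matter: its median move, 10.3 kcal/mol, is at least twice the gap's, 0.5 kcal/mol; how true either level is lies outside these numbers. This pair's own move of the gap, 1.5 kcal/mol, lies beyond the 1.1 kcal/mol that covers eight cases of ten; too close to call at B3LYP-D3(BJ)/def2-SVP, the pair's order is called at ωB97M-V/def2-TZVP: the trifluoromethyl member has the lower barrier.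

How often such an estimate holds was counted on some computed cases of the class; for further cases it may hold less often.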